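In `CC(=O)OC[C@@H]1[C@@H](C)[C@@:3]2(C)[N:8]=[N:4][C@@H:5]1[N:1]=[N:2]2>>CC(=O)OC[C@@H]1[C@@H](C)[C:3](C)=[N:8][N:4]=[CH:5]1.[N:1]#[N:2]`, C3 carries a methyl group and C5 a hydrogen atom. The ring carbon joined to C3 bears a methyl group of its own and a hydrogen atom, and the ring carbon joined to C5 bears a hydrogen atom and an acetoxymethyl group. As drawn, from left to right, this step is a retro-Diels-Alder loss of dinitrogen from the bicyclic adduct of an azine and an alkene. The reactant is a cage with C3 and C5 as its two bridgeheads. Three bridges of two atoms each join them: N2 and N1 with a double bond between them, N8 and N4 with a double bond between them, and the two substituted ring carbons with a single bond between them. Every ring of the cage is six-membered. Two bonds break, C3-N2 and N1-C5. N2-N1 rises to a triple bond, and that pair of atoms departs as dinitrogen. The other product is a single six-membered ring, in which C3-N8 rises to a double bond, C5-N4 rises to a double bond and N4-N8 drops to a single bond. C3 now has three neighbours: its methyl group, the ring carbon and N8. C5 also has three: its hydrogen atom, the ring carbon and N4. Both carbons are stereocentres in the reactant as drawn and are none in the ring product. Electronic energies in the gas phase, barriers from the reactant at its lowest located minimum; both levels on geometries from B3LYP-D3(BJ)/def2-SVP. From B3LYP-D3(BJ)/def2-SVP to ωB97M-V/def2-TZVP this step's barrier goes from 12.0 kcal/mol to 14.5 kcal/mol: by +2.5 kcal/mol. Among the 376 steps of its class computed alike the median move is +3.3 kcal/mol; between +2.8 kcal/mol and +3.8 kcal/mol lie eight of ten: this step lies under the lower end of that span. The barrier at ωB97M-V/def2-TZVP of a next step computed alike is estimated by its barrier at B3LYP-D3(BJ)/def2-SVP with the class's median added, give or take 0.5 kcal/mol: the sum lay that near in eight of ten or more of the steps counted. With nothing added this step's barrier at B3LYP-D3(BJ)/def2-SVP lies 2.5 kcal/mol from the one at ωB97M-V/def2-TZVP; the class's median brings it to 15.3 kcal/mol, which is 0.8 kcal/mol off: outside the allowance. This step is one of the 376 steps counted.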